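The forecaster could see a drawing and nothing behind it: `O=[C:7]1[O:1][C@H:4]2[CH:5]=[CH:8][C@:11]1(C(F)(F)F)[C:9](C1CC1)=[CH:10]2>>O=[C:7]=[O:1].FC(F)(F)[c:11]1[cH:8][cH:5][cH:4][cH:10][c:9]1C1CC1`. It was told which bonds change and at what level the energies are computed. Hidden from it was every computed number: how long the two breaking bonds are at the top of the climb, how far each has come there, and how high that climb is. So what can anyone read off the drawing?

The left side holds a six-membered carbon ring spanned by a two-atom bridge. The bridge is an ester group: its carbonyl carbon C7 is bonded to C11, and its ring oxygen O1 is bonded to C4. C11 carries the trifluoromethyl group, and its neighbour C9 carries the cyclopropyl group. C8-C5 and C9-C10 are drawn double. The right side shows carbon dioxide and a benzene ring with those two groups on adjacent carbons. As drawn, two bonds break, C11-C7 and C4-O1.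

The step drawn here, read from left to right, is a retro-Diels-Alder loss of carbon dioxide from the bicyclic adduct of a 2-pyrone and an alkyne.

From the structures alone the forecaster reasoned that the gain of a benzene ring and a very stable small molecule would pull the transition state early. The forecaster expected C11-C7 to be the weaker and more stretched partner. It thought the trifluoromethyl group on C11 and the growing benzene ring would help that bond give way. The forecaster expected C4-O1 to stretch less in absolute terms. The forecaster argued that the same drive and the trifluoromethyl group should bring the barrier down from that of a plain hydrocarbon case.

Each of these claims needs its own number, and the first thing to establish is where the two bonds start. The calculation starts from C11-C7 measuring 1.56 Å at the reactant end of the path and C4-O1 measuring 1.47 Å. What has to be known next is the stretch at the top of the climb. The optimised structure there has C11-C7 measuring 1.79 Å at the transition state. The forecast of 2.12 Å for C11-C7 is 0.33 Å longer than the calculated value. Now the carbon-oxygen bond. For this partner the calculation has C4-O1 measuring 1.92 Å. The forecast of 1.92 Å for C4-O1 is exactly the calculated value and counts as a hit.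

A length alone leaves open how much of a bond remains, so a second measure is needed. By bond order is meant the Wiberg bond order in the IAO basis, by charge the IAO charge, at B3LYP-D3(BJ)/def2-SVP. In those terms, the bond order of C4-O1 at the transition state, 0.44, is smaller than that of C11-C7, 0.62. The bridge shows an O1-C7 bond order of 1.42 at the transition state, and the ring has a C8-C5 bond order of 1.73 and a C9-C10 bond order of 1.65. Measured between the two ends of the path, C11-C7 has made 30% of its change in bond order, and C4-O1 has made 50% of its change in bond order. On average the two breaking bonds stand at 40% of their change in bond order, with a synchronicity of 0.74 at the transition state. C4-O1 is further along than C11-C7 at the transition state. The forecaster's guess that C11-C7 would be the weaker and more stretched partner, with C4-O1 stretching less, does not hold. The path has a single stage. Where on the path, then, does the top lie? The blind forecast that the transition state would be early holds: the saddle point is early.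

What of the charge at the two atoms of the carbon-oxygen bond? For the oxygen the calculation assigns a charge of -0.33 e on O1 at the reactant end of the path and a charge of -0.39 e on O1 at the transition state. For the carbon it assigns a charge of 0.07 e on C4 at the reactant end of the path and a charge of 0.06 e on C4 at the transition state.

Only the energies remain to be asked about. The level is ωB97M-V/def2-TZVP//B3LYP-D3(BJ)/def2-SVP in the gas phase and the energies are given in electronic energy, unless something else is named; a barrier is counted from the reactant at its lowest located minimum. What separates the two sides of the drawing? The calculation finds a reaction energy of -44.3 kcal/mol in electronic energy between the separate, relaxed molecules of the two sides at ωB97M-V/def2-TZVP//B3LYP-D3(BJ)/def2-SVP in the gas phase. Does a surrounding medium shift the climb? Going from the gas phase to the SMD (solvation model based on density) continuum model of acetonitrile at B3LYP-D3(BJ)/def2-SVP, in electronic energy, lowers the barrier, counted from the reactant at its lowest located minimum, by 1.2 kcal/mol. Going from the gas phase to the SMD (solvation model based on density) continuum model of toluene at B3LYP-D3(BJ)/def2-SVP, in electronic energy, moves the barrier, counted from the reactant at its lowest located minimum, by 0.6 kcal/mol, which counts as about the same. A second continuum model gives a check on both. Going from the gas phase to a conductor-like polarizable continuum model of acetonitrile at B3LYP-D3(BJ)/def2-SVP, in electronic energy, lowers the barrier, counted from the reactant at its lowest located minimum, by 1.3 kcal/mol. Going from the gas phase to a conductor-like polarizable continuum model of toluene at B3LYP-D3(BJ)/def2-SVP, in electronic energy, moves the barrier, counted from the reactant at its lowest located minimum, by 0.7 kcal/mol, which counts as about the same. And how firm is the height itself across functionals? With the saddle point and the minima on both sides kept as optimised at B3LYP-D3(BJ)/def2-SVP, the barrier in electronic energy above the reactant at its lowest located minimum in the gas phase comes to 14.2 kcal/mol at B3LYP-D3(BJ)/def2-SVP, 17.9 kcal/mol at PBE0-D3(BJ)/def2-SVP, 16.7 kcal/mol at PBE0-D3(BJ)/def2-TZVP, 19.5 kcal/mol at ωB97X-D/def2-SVP and 19.1 kcal/mol at ωB97M-V/def2-TZVP. The blind forecast of 28.0 kcal/mol for the barrier in electronic energy above the reactant at its lowest located minimum at ωB97M-V/def2-TZVP//B3LYP-D3(BJ)/def2-SVP in the gas phase lies 8.9 kcal/mol over the calculated value.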